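`N#C[C:8]#[N+:3][O-:9].C1CC[C:5](=[S:1])C1`

The bonds change in a ring of five atoms, C8, N3, O9, C5 and S1, in the step `N#C[C:8]#[N+:3][O-:9].C1CC[C:5](=[S:1])C1>>N#C[C:8]1=[N:3][O:9][C:5]2(CCCC2)[S:1]1`. As drawn, from left to right, this step is a 1,3-dipolar cycloaddition of a nitrile oxide to a thiocarbonyl group.

What can be read from the drawing alone? In `N#C[C:8]#[N+:3][O-:9]`, C8 carries the cyano group and is triply bonded to N3, which bears a positive formal charge, while O9 bears a negative one. In `[S:1]=[C:5]1CCCC1`, C5 belongs to a ring of five carbons and holds S1 by a double bond. Two bonds form, C8-S1 and O9-C5, and S1-C5 drops to a single bond. C8-N3 is drawn as a double bond in `N#C[C:8]1=[N:3][O:9][C:5]2(CCCC2)[S:1]1`. C5 then belongs to both rings of the product.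

The drawing leaves the energy open, and a careful reader has to ask several things about it. How high is the saddle point? Counted from where? With which method, and in which surroundings?

A barrier is a number with terms attached, and here those terms are the setting, unless another is named: electronic energy, ωB97M-V/def2-TZVP//B3LYP-D3(BJ)/def2-SVP, the gas phase, with a barrier measured from the separated molecules. For this step the calculation gives a 6.6 kcal/mol barrier in electronic energy above the separated molecules at ωB97M-V/def2-TZVP//B3LYP-D3(BJ)/def2-SVP in the gas phase.

Is the separated pair the one possible start, though? The two partners also meet in a complex, and that complex is a starting point of its own. The same saddle point carries an 11.1 kcal/mol barrier in electronic energy above the complex of the two partners at ωB97M-V/def2-TZVP//B3LYP-D3(BJ)/def2-SVP in the gas phase. How far apart do the two zeros lie? Counted from the complex of the two partners the barrier in electronic energy at B3LYP-D3(BJ)/def2-SVP in the gas phase is 6.3 kcal/mol higher than counted from the separated molecules. The depth of the complex is no sharp number here: in a double-zeta basis close partners borrow each other's basis functions, and that lowers both the complex and the transition state by a few kcal/mol against the separated molecules.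

Next comes the method. The structures stay fixed and only the energy evaluated on them is replaced, which leaves one thing to check: what does each method report? Side by side, the barrier in electronic energy above the separated molecules in the gas phase, always with the saddle point and the minima on both sides as optimised at B3LYP-D3(BJ)/def2-SVP, comes to 2.8 kcal/mol at B3LYP-D3(BJ)/def2-SVP, 7.3 kcal/mol at M06-2X/6-311+G(d,p), 9.1 kcal/mol at ωB97X-D/def2-TZVP and 6.6 kcal/mol at ωB97M-V/def2-TZVP.

The reference for the next question is the method that produced the geometries. What shift do two of the others bring against it? For the first, with B3LYP-D3(BJ)/def2-SVP as the reference, M06-2X/6-311+G(d,p)//B3LYP-D3(BJ)/def2-SVP gives a barrier, counted from the separated molecules, that is 4.5 kcal/mol higher, in electronic energy in the gas phase. For the second, with B3LYP-D3(BJ)/def2-SVP as the reference, ωB97X-D/def2-TZVP//B3LYP-D3(BJ)/def2-SVP gives a barrier, counted from the separated molecules, that is 6.3 kcal/mol higher, in electronic energy in the gas phase.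

Last comes the surrounding medium: what does a continuum do to the count? For the first solvent, going from the gas phase to a conductor-like polarizable continuum model of toluene at B3LYP-D3(BJ)/def2-SVP, in electronic energy, raises the barrier, counted from the separated molecules, by 1.3 kcal/mol, and going from the gas phase to the SMD (solvation model based on density) continuum model of toluene at B3LYP-D3(BJ)/def2-SVP, in electronic energy, raises the barrier, counted from the separated molecules, by 2.4 kcal/mol. For the second solvent, going from the gas phase to a conductor-like polarizable continuum model of acetonitrile at B3LYP-D3(BJ)/def2-SVP, in electronic energy, raises the barrier, counted from the separated molecules, by 2.4 kcal/mol, and going from the gas phase to the SMD (solvation model based on density) continuum model of acetonitrile at B3LYP-D3(BJ)/def2-SVP, in electronic energy, raises the barrier, counted from the separated molecules, by 2.8 kcal/mol.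

Where does the step lead once the ring has closed? The step has a reaction energy that comes to -42.4 kcal/mol in electronic energy between the minima at the two ends of the path at ωB97M-V/def2-TZVP//B3LYP-D3(BJ)/def2-SVP in the gas phase. It also has a reaction energy that comes to -30.0 kcal/mol in electronic energy between the minima at the two ends of the path at B3LYP-D3(BJ)/def2-SVP in the gas phase.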